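`CC(C)C[C:1]1=[CH:7][C:8](C)(C)[S:6][CH:4]=[CH:3]1>>CC(C)C/[C:1]([CH:7]=[C:8](C)C)=[CH:3]/[CH:4]=[S:6]`

`C[C:8]1(C)[CH:7]=[C:1](c2cc(F)cc(F)c2)[CH:3]=[CH:4][S:6]1>>C[C:8](C)=[CH:7]/[C:1](c1cc(F)cc(F)c1)=[CH:3]\[CH:4]=[S:6]`

One class holds both reactions shown: taken from left to right as drawn, either one is a six-electron ring opening of a 2H-thiopyran, in which the bond from sulfur to the saturated ring carbon breaks, to an open-chain thiocarbonyl compound with a cis middle double bond.

The single change between the two structures is the group on C1: an isobutyl group in the isobutyl member, a 3,5-difluorophenyl group in the 3,5-difluorophenyl member. The left-hand side of both reactions is a six-membered ring of one sulfur atom and five carbon atoms. Its atoms run S6, C4, C3, C1, C7, C8 and back to S6, with double bonds drawn at C3-C4 and C1-C7 and two methyl groups on C8. The right-hand side of both is an open chain, with S6 doubly bonded to C4 at one end and C8, bearing its two methyl groups, at the other. Between the two sides, S6-C8 breaks. S6-C4 rises to a double bond, C1-C3 rises to a double bond, and C8-C7 rises to a double bond. C7-C1 drops to a single bond, and C3-C4 drops to a single bond. On each side the changed group stands directly on C1, an atom whose bonds change, and C1 is bonded to C3 and C7. Of the two ends of the broken bond, C8 lies two bonds from C1, and S6 lies three bonds from C1.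

A reaction energy is, for both members, the difference between the reactant and the product, each at its lowest located minimum, left-hand side subtracted from right-hand side; two reaction energies within 1.0 kcal/mol of each other are too close to call; otherwise the more negative one is named as the lower; reactants and products keep their gas-phase structures, and the solvent model is applied to these in a single-point calculation; what is compared throughout is the electronic reaction energy at B3LYP-D3(BJ)/def2-SVP.

The isobutyl member has a reaction energy of 14.5 kcal/mol in the gas phase, the 3,5-difluorophenyl member one of 13.2 kcal/mol; the two differ by 1.3 kcal/mol, with the 3,5-difluorophenyl member the lower.

In a conductor-like polarizable continuum model of toluene, 13.4 kcal/mol is computed as the reaction energy of the isobutyl member, 12.5 kcal/mol as that of the 3,5-difluorophenyl member: too close to call, the difference being 0.9 kcal/mol.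

The difference, the 3,5-difluorophenyl member's reaction energy less the isobutyl member's, is what a formal exchange would cost or give: the 3,5-difluorophenyl member's reaction forwards together with the isobutyl member's backwards.

The step from the gas phase to the conductor-like model of toluene changes the reaction energy of the isobutyl member by -1.1 kcal/mol and that of the 3,5-difluorophenyl member by -0.7 kcal/mol; with its sign, the difference is -1.3 kcal/mol before and -0.9 kcal/mol after the change, 0.4 kcal/mol apart.

For 222 counted pairs from 205 reactions of the class, a reaction energy shifts by 0.7 kcal/mol in the median, a difference by 0.3 kcal/mol (sizes only); eight in ten differences change by 0.6 kcal/mol at most; a lower member can be named in the gas phase in 181 pairs: in the conductor-like model of toluene the same member is lower in 177, the other in none, and the call is too close in 4; the pairs counted for the class include this pair.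

Given a further pair from this class, no correction is applied: the difference in the gas phase is taken over in the conductor-like model of toluene, and eight times out of ten that misses by 0.6 kcal/mol or less; in 177 of the 181 ranked pairs the lower member stays the same; a difference changes by 0.3 kcal/mol in the median, a reaction energy on its own shifts by 0.7 kcal/mol: at least twice as much; agreement between the two settings is counted; the accuracy of the continuum model is a separate matter.

This pair: a change of 0.4 kcal/mol in the difference, within the 0.6 kcal/mol that covers eight pairs in ten; in the gas phase the lower reaction energy belongs to the 3,5-difluorophenyl member; in the conductor-like model of toluene the call is too close.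

How often such an estimate holds was counted on some computed cases of the class; for further cases it may hold less often.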